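`CS[C:4](=[S:6])[O:7][CH2:8][CH2:3]c1ccc(C)cc1`

Note to self, for later: start from the ring. The reacting atoms form a ring of six, and going round it they are H3, C3, C8, O7, C4 and S6, closed by the new bond between H3 and S6. The step as drawn is `CS[C:4](=[S:6])[O:7][CH2:8][CH2:3]c1ccc(C)cc1>>CS[C:4]([SH:6])=[O:7].Cc1ccc([CH:3]=[CH2:8])cc1`. The step drawn here, read from left to right, is a Chugaev elimination.

Now the reactant, atom by atom. It is `CS[C:4](=[S:6])[O:7][CH2:8][CH2:3]c1ccc(C)cc1`. C4 is the thiocarbonyl carbon: it carries a methylthio group, a double bond to S6 and a single bond to O7. O7 is bonded to the methylene carbon C8, and C8 is joined to C3. C3 bears H3 and a benzene ring with a methyl group para to it.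

The bonds to watch: H3-S6 forms, H3-C3 breaks, C8-O7 breaks. In the drawing, C3-C8 also rises to a double bond, O7-C4 rises to a double bond, and C4-S6 drops to a single bond. So H3 moves from C3 to S6, and the one reactant splits into two molecules: `CS[C:4](=[O:7])[SH:6]`, where the former H3 sits on S6 and O7 is the carbonyl oxygen, and the alkene `[CH2:8]=[CH:3]c1ccc(C)cc1`, where C3 and C8 are the two alkene carbons.

Conventions for these notes: the level is B3LYP-D3(BJ)/def2-SVP in the gas phase and the energies are given in electronic energy, unless something else is named; a barrier is counted from the minimum at the reactant end of the path. Also, the bond orders are of Wiberg's kind, in the IAO basis.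

The path has a single stage. Where does the transition state lie? The transition state lies at 52% of the stretch of the path in which the bonds change. How far have the forming and breaking bonds come there? The three forming and breaking bonds have made 46% of their change in bond order at the transition state, on average: by that measure (under 40% early, over 60% late) it is central; where it lies on the way, in per cent of the stretch, is another measure. How high is the barrier? The calculation gives a barrier in electronic energy above the minimum at the reactant end of the path at B3LYP-D3(BJ)/def2-SVP in the gas phase that comes to 37.8 kcal/mol. Right beside it stands a barrier in electronic energy above the minimum at the reactant end of the path at ωB97M-V/def2-TZVP//B3LYP-D3(BJ)/def2-SVP in the gas phase that comes to 43.7 kcal/mol.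

Now the atoms to look at are H3, between C3 and S6, and C8 with O7. At 50% of the stretch of the path in which the bonds change the electronic energy at B3LYP-D3(BJ)/def2-SVP in the gas phase is 37.8 kcal/mol above the minimum at the reactant end of the path, with H3-S6 at 1.81 Å (bond order 0.31), H3-C3 at 1.23 Å (0.58), C8-O7 at 1.99 Å (0.39).

Then the same three bonds, H3-S6, H3-C3 and C8-O7, at the close of the stretch. At 100% of that stretch the energy is 18.2 kcal/mol, with H3-S6 at 1.35 Å (bond order 0.91), H3-C3 at 1.96 Å (0.05), C8-O7 at 2.33 Å (0.05).

The point at 100% of that stretch is not the path's end: its energy stands 14.7 kcal/mol above the minimum at the product end of the path. The step comes with a reaction energy of 3.5 kcal/mol in electronic energy between the minima at the two ends of the path at B3LYP-D3(BJ)/def2-SVP in the gas phase.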